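`O=C[C:3]([CH2:7][CH2:2][CH:9]=[CH2:5])=[CH2:4]`

Question: what happens, bond by bond, in the step drawn below, and how high is its barrier?

A formyl group sits on C3, and C3 is one of the reacting atoms. C3 carries a double bond to the methylene end C4 and a single bond to C7. C7 is joined to C2, C2 to C9, and C9 is double-bonded to the methylene end C5. No other group stands on the chain from C4 to C5. The step as drawn is `O=C[C:3]([CH2:7][CH2:2][CH:9]=[CH2:5])=[CH2:4]>>O=C[C:3](=[CH2:7])[CH2:4][CH2:5][CH:9]=[CH2:2]`. The new bond C5-C4 forms and C2-C7 breaks. C3-C4 drops to a single bond and C7-C3 rises to a double bond. C5-C9 drops to a single bond and C9-C2 rises to a double bond. The step drawn here, read from left to right, is a Cope rearrangement.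

The forecaster reasoned that reactant and product were the same molecule with its atoms relabelled. The forecaster concluded that the transition state would be symmetric and that C5-C4 and C2-C7 would change together. For the same reason it should sit midway along the path, central between the two ends. The forecaster expected a single stage with no intermediate. The forecaster argued that the formyl group on C3 would stabilise the transition state relative to the reactant. That should bring the barrier somewhat below that of the unsubstituted hexadiene.

Now to the calculation. Unless something else is named, an energy here is an electronic energy at B3LYP-D3(BJ)/def2-SVP in the gas phase, and a barrier is counted from the minimum at the reactant end of the path. The charges are IAO charges and the bond orders are of Wiberg's kind, in the IAO basis. For the bonds C5-C4 and C2-C7, at 3% of the stretch of the path in which the bonds change the electronic energy at B3LYP-D3(BJ)/def2-SVP in the gas phase is 9.1 kcal/mol above the minimum at the reactant end of the path, with C5-C4 at 2.56 Å (bond order 0.07), C2-C7 at 1.58 Å (0.94).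

Where does the transition state lie? The transition state lies at 52% of the stretch of the path in which the bonds change. Atoms C4, C5, C2 and C7 are again the ones to look at: at 52% of the stretch of the path in which the bonds change the electronic energy at B3LYP-D3(BJ)/def2-SVP in the gas phase is 27.9 kcal/mol above the minimum at the reactant end of the path, with C5-C4 at 1.77 Å (bond order 0.70), C2-C7 at 1.81 Å (0.65). The blind forecast that the transition state would be central holds: judged by how far the bond changes have come at the transition state, 53% on average (under 40% early, over 60% late), the transition state is central; the per cent of the stretch says where it lies on the way, which is another measure.

Do C5-C4 and C2-C7 change together or one after the other? The blind forecast that the two bonds would change together along the path does not hold: along the path C5-C4 changes before C2-C7. In figures, C5-C4 reaches half of its change at 40% of the stretch of the path in which the bonds change, and C2-C7 reaches half of its change at 60% of that stretch.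

How high is the climb? The calculation gives a barrier of 33.5 kcal/mol in electronic energy above the minimum at the reactant end of the path at ωB97M-V/def2-TZVP//B3LYP-D3(BJ)/def2-SVP in the gas phase. On the path itself the figure is a barrier of 27.9 kcal/mol in electronic energy above the minimum at the reactant end of the path at B3LYP-D3(BJ)/def2-SVP in the gas phase. The blind forecast of 30.0 kcal/mol for the barrier in electronic energy above the minimum at the reactant end of the path at B3LYP-D3(BJ)/def2-SVP in the gas phase lies 2.1 kcal/mol over the calculated value.

The shape of the profile: the blind forecast that the path would run in one stage holds: the path has a single stage.

The saddle, the point at 52% of the stretch of the path in which the bonds change, is not the path's end: its energy stands 24.5 kcal/mol above the minimum at the product end of the path. The step has a reaction energy of 3.4 kcal/mol in electronic energy between the minima at the two ends of the path at B3LYP-D3(BJ)/def2-SVP in the gas phase.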